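What do the drawn structures show before any energy is asked for? In `CNC(=O)[C@@H:6]([O:1][CH:7]=[CH2:3])[CH:9]=[CH2:5]` the oxygen O1 joins a vinyl group, C7 and C3, to the carbon C6. C6 carries two further groups: a terminal vinyl, C9 and C5, and a secondary amide with a methyl group on nitrogen. To reach `CNC(=O)/[CH:6]=[CH:9]/[CH2:5][CH2:3][CH:7]=[O:1]`, C3-C5 forms and O1-C6 breaks. C7-O1 rises to a double bond, and so does C6-C9. C3-C7 drops to a single bond, and C9-C5 does likewise. The six reacting atoms form a ring of six at the transition state, in the boat shape, with the amide carbonyl s-cis to the developing C6-C9 double bond.

How high should the climb be? The forecaster reasoned that a boat-shaped ring would cost extra energy over a chair. It thought the amide on C6 would disfavour positive character at the carbon that parts from oxygen, and that this would add to the barrier. It expected no help from any substituent at the ends that join. For the reaction energy, the forecaster reasoned that trading the ether link and an alkene for a carbonyl and a carbon-carbon single bond should release energy. It expected the new alkene next to the amide carbonyl to add to that release.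

Which convention has to be fixed before a number can mean anything? Here it is: barriers are counted from the reactant at its lowest located minimum; unless something else is named they are given in electronic energy, in the gas phase, at ωB97M-V/def2-TZVP//B3LYP-D3(BJ)/def2-SVP. For the saddle point the calculation finds a 37.7 kcal/mol barrier in electronic energy above the reactant at its lowest located minimum at ωB97M-V/def2-TZVP//B3LYP-D3(BJ)/def2-SVP in the gas phase. On the height of the climb: the blind forecast of 33.0 kcal/mol for the barrier in electronic energy above the reactant at its lowest located minimum at ωB97M-V/def2-TZVP//B3LYP-D3(BJ)/def2-SVP in the gas phase came out 4.7 kcal/mol too low. Between the two sides lies a -18.1 kcal/mol reaction energy in electronic energy between the separate, relaxed molecules of the two sides at ωB97M-V/def2-TZVP//B3LYP-D3(BJ)/def2-SVP in the gas phase. The blind forecast of -21.0 kcal/mol for the reaction energy in electronic energy between the separate, relaxed molecules of the two sides at ωB97M-V/def2-TZVP//B3LYP-D3(BJ)/def2-SVP in the gas phase came out 2.9 kcal/mol too low.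

What does the kind of energy change? With the vibrations counted at rest, going from electronic energy to electronic energy with zero-point energy at B3LYP-D3(BJ)/def2-SVP in the gas phase lowers the barrier, counted from the reactant at its lowest located minimum, by 1.7 kcal/mol. One kind further on, going from electronic energy to enthalpy at B3LYP-D3(BJ)/def2-SVP in the gas phase lowers the barrier, counted from the reactant at its lowest located minimum, by 1.9 kcal/mol. The harmonic treatment at one atmosphere yields a 35.8 kcal/mol barrier in free energy (harmonic, 1 atm) above the reactant at its lowest located minimum at ωB97M-V/def2-TZVP//B3LYP-D3(BJ)/def2-SVP in the gas phase. How are soft vibrations handled? In the treatment after Grimme each vibration's entropy lies between that of a harmonic oscillator and that of a free rotor, closer to the rotor the softer the vibration, while zero-point energy and enthalpy stay harmonic. Treated in this way, the step has a 36.0 kcal/mol barrier in free energy (low modes after Grimme, 1 atm) above the reactant at its lowest located minimum at ωB97M-V/def2-TZVP//B3LYP-D3(BJ)/def2-SVP in the gas phase. What of the standard state? The harmonic count then comes to a 35.8 kcal/mol barrier in free energy (harmonic, 1 M) above the reactant at its lowest located minimum at ωB97M-V/def2-TZVP//B3LYP-D3(BJ)/def2-SVP in the gas phase.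

From where else can one count? Taking the other starting point, the same saddle point stands as a 35.9 kcal/mol barrier in electronic energy above the minimum at the reactant end of the path at ωB97M-V/def2-TZVP//B3LYP-D3(BJ)/def2-SVP in the gas phase.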